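In `NC([CH:3]=[O:2])[CH:9](N)[OH:4]>>NC([CH2:3][OH:2])[C:9](N)=[O:4]`, C3-H9 forms, O2-H4 forms, C9-H9 breaks and O4-H4 breaks. The steps classed with this one are steps that start from one molecule, taken from two public data sets and computed anew; they share one pattern of bonds with it: a carbon-hydrogen bond forms, a hydrogen-oxygen bond forms, a carbon-hydrogen bond breaks, a hydrogen-oxygen bond breaks, a carbon-oxygen single bond becomes a double bond and a carbon-oxygen double bond becomes a single bond. The class takes in which changing bonds share an atom and leaves out all else in a structure; in size the members go up to 10 non-hydrogen atoms. The reactant `N[CH:9]([OH:4])C(N)[CH:3]=[O:2]` is an open chain of three carbons. At one end stands C3, an aldehyde carbon that carries one hydrogen and a double bond to O2. At the other end stands C9, which carries an amino group, the hydrogen H9 and a hydroxyl group made up of O4 and H4. The unlabelled carbon between them carries another amino group and one hydrogen. In this step H9 passes from C9 to C3, and H4 passes from O4 to O2. C9-O4 rises to a double bond, and C3-O2 drops to a single bond. At the saddle point the reacting atoms C3, O2, H4, O4, C9 and H9 form a ring of six atoms. The product `N[C:9](=[O:4])C(N)[CH2:3][OH:2]` is an isomer of the reactant with a primary amide at one end of the chain, where C9 now bears O4 as its carbonyl oxygen and no hydrogen, and a primary alcohol at the other, where C3 now bears two hydrogens and a hydroxyl group. The geometries come from B3LYP-D3(BJ)/def2-SVP; the barriers, electronic energies in the gas phase, count from the minimum at the reactant end of the path. This step's barrier reads 44.4 kcal/mol at B3LYP/def2-SVP and 43.7 kcal/mol at B3LYP-D3(BJ)/def2-SVP, a move by -0.7 kcal/mol. The 80 steps of its class computed alike show -0.5 kcal/mol in the median for that change, eight of ten between -1.2 kcal/mol and +0.1 kcal/mol: this step lies inside that span. The class's median move, -0.5 kcal/mol, is small: what counts on a next step of this class computed alike is the allowance: the barrier at B3LYP/def2-SVP with the median added came within 0.7 kcal/mol of the barrier at B3LYP-D3(BJ)/def2-SVP in eight of ten or more of these steps. This step's own barriers, 44.4 kcal/mol at B3LYP/def2-SVP and 43.7 kcal/mol at B3LYP-D3(BJ)/def2-SVP, differ by 0.7 kcal/mol; adding the median gives 43.9 kcal/mol and leaves 0.2 kcal/mol: within the allowance. This step is itself among the 80 steps counted.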